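The forecaster thought that the dipole in `CC(C)[C:9]#[N+:1][O-:3].OC[C:8]#[CH:5]>>CC(C)[c:9]1[n:1][o:3][c:8](CO)[cH:5]1` would add across the triple bond and close a five-membered ring. The step drawn here, read from left to right, is a 1,3-dipolar cycloaddition of a nitrile oxide to an alkyne. Partner A is `CC(C)[C:9]#[N+:1][O-:3]`, which bears N1, O3 and C9, and partner B is `[CH:5]#[C:8]CO`, which bears C5 and C8. In partner A, C9 carries the isopropyl group and is triply bonded to N1, which bears a formal positive charge and is joined to O3, which bears a formal negative charge. In partner B, a triple bond joins the terminal carbon C5 to C8, and C8 carries the hydroxymethyl group. Two bonds form, C9-C5 and O3-C8, and in the product C9, N1, O3, C8 and C5 make up the ring.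

The forecaster reasoned that the alkyne was electron-neutral and that the frontier orbital match would be moderate. The barrier should then sit in the typical range for an alkyne partner, a little above that of an activated one. The forecaster reasoned that a weak contact from the alcohol to the dipole oxygen would stabilise the complex and add to a barrier counted from it. The forecaster reasoned that the terminal alkyne carbon was the more nucleophilic end and that the dipole carbon was electrophilic. The carbon-carbon bond should therefore be the more advanced of the two. The oxygen-carbon bond was expected to lag because oxygen should be the weaker bond former and the internal alkyne carbon should be harder to approach. The forecaster inferred both forming distances from typical forming-bond distances and from the bond lengths of the product. The forecaster reasoned that the reaction would be strongly exothermic and that the transition state would therefore lie early.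

For the energies of the calculation, unless the sentence names something else, read every energy as electronic energy at ωB97M-V/def2-TZVP on geometries from B3LYP-D3(BJ)/def2-SVP in the gas phase and every barrier as measured from the complex of the two partners. Partner A brings the HOMO of partner A at -6.8 eV at B3LYP-D3(BJ)/def2-SVP and the LUMO of partner A at 0.6 eV at B3LYP-D3(BJ)/def2-SVP. Partner B brings the HOMO of partner B at -7.5 eV at B3LYP-D3(BJ)/def2-SVP and the LUMO of partner B at 0.4 eV at B3LYP-D3(BJ)/def2-SVP. Across the two partners, the gap from the HOMO of partner B to the LUMO of partner A at B3LYP-D3(BJ)/def2-SVP, 8.1 eV, is larger than the gap from the HOMO of partner A to the LUMO of partner B at B3LYP-D3(BJ)/def2-SVP, 7.2 eV.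

Both molecules must deform to reach the saddle point. Partner A pays an electronic distortion energy of partner A of 16.6 kcal/mol at B3LYP-D3(BJ)/def2-SVP in the gas phase. Partner B pays an electronic distortion energy of partner B of 5.7 kcal/mol at B3LYP-D3(BJ)/def2-SVP in the gas phase. Against these costs stands an electronic interaction energy of -17.4 kcal/mol between the two distorted partners at the transition state at B3LYP-D3(BJ)/def2-SVP in the gas phase. The 16.6 kcal/mol of electronic energy to distort partner A, the 5.7 kcal/mol of electronic energy to distort partner B and the electronic interaction energy of -17.4 kcal/mol between them add up to the barrier of 4.9 kcal/mol in electronic energy above the separated molecules at B3LYP-D3(BJ)/def2-SVP in the gas phase. For the step as a whole the calculation gives a barrier of 18.6 kcal/mol above the complex of the two partners, in electronic energy at ωB97M-V/def2-TZVP//B3LYP-D3(BJ)/def2-SVP in the gas phase. The blind forecast of 13.0 kcal/mol for the barrier in electronic energy above the complex of the two partners at ωB97M-V/def2-TZVP//B3LYP-D3(BJ)/def2-SVP in the gas phase came out 5.6 kcal/mol too low. The path ends with a -77.7 kcal/mol reaction energy between the minima at the two ends of the path, in electronic energy at ωB97M-V/def2-TZVP//B3LYP-D3(BJ)/def2-SVP in the gas phase.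

The geometry comes next. The carbon-carbon side of the ring shows C9-C5 at 1.43 Å at the product end of the path, while the optimised structure of the saddle point has C9-C5 at 2.14 Å at the transition state. The forecast of 2.25 Å for C9-C5 came out 0.11 Å too long, which counts as a hit. The oxygen side of the ring shows O3-C8 at 1.35 Å at the product end of the path, while the saddle point has O3-C8 at 2.52 Å at the transition state. The forecast of 2.45 Å for O3-C8 came out 0.07 Å too short, which counts as a hit.

How far has the step come at this point? By bond order is meant the Wiberg bond order in the IAO basis, at B3LYP-D3(BJ)/def2-SVP. The two new bonds carry a bond order of 0.29 for C9-C5 at the transition state and a bond order of 0.16 for O3-C8. The bonds of the starting framework stand at a bond order of 1.37 for N1-O3, a bond order of 2.14 for C9-N1 and a bond order of 2.60 for C5-C8. Along the path O3-C8 lags behind C9-C5, and along the path the bonds change in one stage. C9-C5 stands at 24% of its change in bond order at the transition state, and O3-C8 stands at 14% of its change in bond order. The two forming bonds have made 19% of their change in bond order on average. The blind forecast that the transition state would be early holds: the transition state is early.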